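`[CH3:4][OH:3].CC(C)(c1ccccc1F)[CH:6]=[O:8]>>[CH2:4]=[O:3].CC(C)(c1ccccc1F)[CH2:6][OH:8]`

`[CH3:4][OH:3].CC(C)(c1cccc(Cl)c1)[CH:6]=[O:8]>>[CH2:4]=[O:3].CC(C)(c1cccc(Cl)c1)[CH2:6][OH:8]`

As drawn, from left to right, either reaction is an uncatalysed transfer of two hydrogens from an alcohol to a carbonyl group.

The single change between the two structures is the substituent on the aryl ring of the aldehyde. In the 2-fluorophenyl member, fluorine stands on the ring carbon adjacent to the point of attachment; in the 3-chlorophenyl member, chlorine stands on a ring carbon separated from the point of attachment by one ring carbon. The partner in each reaction is methanol, with C4 as its carbon and O3 as its oxygen. Each aldehyde has a carbonyl group, C6-O8, and C6 is bonded to a quaternary carbon that also bears two methyl groups and the aryl ring. In both reactions two bonds form, H4-C6 and H3-O8, and two break, H4-C4 and O3-H3. C4-O3 rises to a double bond, and C6-O8 drops to a single bond. The aryl ring sits on the carbon next to C6, and that carbon neither gains nor loses a bond. The halogen lies four bonds from C6 in the 2-fluorophenyl member and five bonds from C6 in the 3-chlorophenyl member. The products are formaldehyde, from methanol, and a primary alcohol, from each aldehyde, in which C6 bears the former H4 and O8 bears the former H3.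

Electronic energy and the gas phase apply to every barrier here; one set of geometries, from B3LYP-D3(BJ)/def2-SVP, serves both levels; the zero of both barriers is the separated molecules; at 1.0 kcal/mol or less a gap counts as too close to call. At B3LYP/def2-SVP the barrier is 27.9 kcal/mol for the 2-fluorophenyl member and 26.3 kcal/mol for the 3-chlorophenyl member; the 3-chlorophenyl member's is the lower by 1.6 kcal/mol. At B3LYP-D3(BJ)/def2-SVP one finds a barrier of 22.0 kcal/mol for the 2-fluorophenyl member and of 21.5 kcal/mol for the 3-chlorophenyl member; at 0.5 kcal/mol apart the two are too close to call. The 2-fluorophenyl member's barrier moves by -5.9 kcal/mol from B3LYP/def2-SVP to B3LYP-D3(BJ)/def2-SVP, the 3-chlorophenyl member's by -4.8 kcal/mol; the gap, the 3-chlorophenyl member's barrier less the 2-fluorophenyl member's, goes from -1.6 kcal/mol to -0.5 kcal/mol: a move of 1.1 kcal/mol. For the 250 pairs counted in this class, which 226 reactions make up, 5.2 kcal/mol is the median size of a barrier's move and 0.6 kcal/mol that of a gap's; eight of ten gaps move by 1.2 kcal/mol or less; 144 of the pairs have a gap that is called at B3LYP/def2-SVP: at B3LYP-D3(BJ)/def2-SVP the order is kept in 111 of these, turned round in none and too close to call in 33; the count takes in this pair too. As for a further pair of this class, the gap at B3LYP-D3(BJ)/def2-SVP is estimated as the gap at B3LYP/def2-SVP, plus or minus 1.2 kcal/mol in eight cases of ten; against a gap's 0.6 kcal/mol, a barrier's own median move is 5.2 kcal/mol: twice as much or more; these numbers leave aside how near either level comes to the truth. Here the gap moves by 1.1 kcal/mol, which is within the allowance of 1.2 kcal/mol; the order of the two is called at B3LYP/def2-SVP and too close to call at B3LYP-D3(BJ)/def2-SVP.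

How often such an estimate holds was counted on some computed cases of the class; for further cases it may hold less often.

On the same geometries the more reliable ωB97M-V/def2-TZVP gives barriers of 30.9 kcal/mol for the 2-fluorophenyl member and 30.5 kcal/mol for the 3-chlorophenyl member.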